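Every bond stays in place on both sides of this step, and the drawing at the start and at the end is the same: `N(C)C(c1cc(F)c(-c2nc3c(ccc(c3)C)n2C[C@H]2[CH2:5][N:4]([C:2](=[O:6])[O:1]C)[CH2:3]CC2)c(c1)F)=O`. The six-membered ring holds N4, which carries a methyl carbamate: C2 bears the carbonyl oxygen O6 and the methoxy oxygen O1. C3 and C5 are the ring methylenes on N4, and C5 leads to the ring carbon that holds the methylene link to the benzimidazole, with its difluorinated aryl ring and methyl amide. What happens here is a rotation about the carbon-nitrogen bond of a carbamate. The axis is C2-N4, with C3 and C5 at its nitrogen end and O6 and O1 at its carbon end. OrbMol v2 (a neural network potential) supplied both geometries and energies. A blind forecast came first; it had a note on the starting form, the drawing and the kind of step, and no number.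

The forecaster read C2-N4 as a partial double bond, with the lone pair on N4 donating into the C2-O6 carbonyl, and reasoned that turning the group would break this overlap at the top, where N4 would pyramidalize and the lone pair would lie roughly in the carbonyl plane. It judged that O1, already competing for the same carbonyl, would keep the barrier lower than in an amide, and it placed the figure where dialkyl carbamates on six-membered rings tend to land, with no polar surroundings to favour the more polar forms. It thought that relief of ring strain on twisting would trim that figure a little, and that the remote substituent would add hardly anything. Comparing the two rotamers, it saw only a swap of C5 and C3 between the side of O6 and the side of O1, with C5 beside the branched ring carbon and C3 an ordinary methylene. Both flanks looked so alike locally that it took the energy gap to be tiny, owed to weak contacts with the distant aromatic system, and it committed to a slight rise. At the top it pictured the lost conjugation stretching C2-N4 toward a single bond between a pyramidal nitrogen and a carbonyl carbon.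

Here is what the calculation found. C5 and C3 trade places: C5 is on the side of O6 in the first minimum, C3 in the second minimum. At the transition state C5 and C3 straddle the carbonyl plane and lean toward O6. The torsion angle O6-C2-N4-C3 is about 160° in the first minimum, 68° at the saddle point and about -15° in the second minimum. At the saddle point the torsion O6-C2-N4-C5 comes to -60°; it is about 15° in the first minimum and about -160° in the second minimum. C2-N4 is 1.37 Å in the first minimum, 1.42 Å at the saddle and 1.37 Å in the second minimum. On the axis at the transition state the forecaster gave 1.44 Å, which is 0.02 Å too long. The total of the bond angles around N4 moves from 350° through about 340° at the transition state to 351°. C2-O6 stays at 1.21 Å throughout. C2-O1 moves from 1.35 Å in the first minimum to 1.33 Å at the saddle and to 1.35 Å in the second minimum.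

Numbers mean gas-phase electronic energy, counted from the starting form, except where stated. The turn carries a 12.9 kcal/mol barrier in electronic energy. The barrier comes from one initial conformer. On the barrier in electronic energy the forecaster named 15.0 kcal/mol, which is 2.1 kcal/mol too high. OrbMol v2 was built to copy ωB97M-V/def2-TZVPD. The step also carries a free energy barrier of 13.8 kcal/mol at 298 K and one atmosphere (Grimme's treatment of low modes) and a barrier of 15.1 kcal/mol in electronic energy for the way back. Counted from the start, the final form is 2.2 kcal/mol lower in electronic energy. The free energy of the step at 298 K comes to -1.5 kcal/mol. On the end minus the start in electronic energy the forecaster said 0.2 kcal/mol, which is 2.4 kcal/mol too high. Only one of the two ways over the top was calculated.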